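`C/[CH:3]=[CH:7]/[CH2:2][B-:5](F)(F)[N+:9](C1OCCO1)=[CH2:8]>>C[C@H:3]([CH2:8][N:9](C1OCCO1)[B:5](F)F)[CH:7]=[CH2:2]`

`CC(C)[N+:9](=[CH2:8])[B-:5](F)(F)[CH2:2]/[CH:7]=[CH:3]/C>>CC(C)[N:9]([CH2:8][C@H:3](C)[CH:7]=[CH2:2])[B:5](F)F`

Each of the two reactions drawn here, read from left to right, is a transfer of the allyl group from boron to the imine carbon within the adduct of an allylborane with an imine, over a ring of six, giving an aminoborane.

The one change between the two structures stands on N9: the 1,3-dioxolan-2-yl member carries there a five-membered ring of three carbons and two oxygens, joined to N9 through the carbon between the two oxygens, and the isopropyl member carries an isopropyl group, joined through its central carbon. All else is common to the two reactants. Each is an adduct in which N9, formally positive, is bound to B5, formally negative, and double-bonded to the methylene carbon C8. B5 carries two fluorines and an unsaturated carbon chain attached through C2; the chain's double bond lies between C7 and C3, and C3 bears the methyl group. In both reactions C3-C8 forms and C2-B5 breaks. C7-C2 rises to a double bond, C3-C7 drops to a single bond, and N9-C8 drops to a single bond. The varied group sits directly on an atom of the reacting ring: N9 stands between C8, which gains a bond, and B5, which loses one. Each product has a difluoroboryl group and the varied group on N9; C8 links N9 to C3, which carries the methyl group and a vinyl group made of C7 and C2.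

Two barriers that lie 1.0 kcal/mol or less apart count as too close to call; the geometries come from B3LYP-D3(BJ)/def2-SVP for both levels; a barrier means, for both members, the height above the reactant at its lowest located minimum; the kind of energy and the medium stay the same throughout: electronic energy, in the gas phase. Each member's transition state is a boat; the chair paths are not compared here.

The 1,3-dioxolan-2-yl member comes to a barrier of 12.2 kcal/mol at B3LYP/def2-SVP, the isopropyl member to one of 16.8 kcal/mol; the gap is 4.6 kcal/mol, and the lower barrier is the 1,3-dioxolan-2-yl member's.

The 1,3-dioxolan-2-yl member's barrier stands at 10.1 kcal/mol and the isopropyl member's at 14.1 kcal/mol at B3LYP-D3(BJ)/def2-SVP; between the two lies a gap of 4.0 kcal/mol, the 1,3-dioxolan-2-yl member being the lower.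

From B3LYP/def2-SVP to B3LYP-D3(BJ)/def2-SVP the 1,3-dioxolan-2-yl member's barrier moves by -2.1 kcal/mol and the isopropyl member's by -2.7 kcal/mol; the isopropyl member's barrier less the 1,3-dioxolan-2-yl member's makes a gap of +4.6 kcal/mol before the change and of +4.0 kcal/mol after, a move of 0.6 kcal/mol.

Across 101 counted pairs of 97 reactions in this class, by size, the median move is 1.5 kcal/mol for a barrier and 0.3 kcal/mol for a gap, and eight gaps of ten move by 1.1 kcal/mol or less; the order that is called at B3LYP/def2-SVP, in 73 pairs, stands at B3LYP-D3(BJ)/def2-SVP in 64, is turned round in none and is too close to call in 9; this pair is one of those counted.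

If a further pair of this class is in question, the gap at B3LYP-D3(BJ)/def2-SVP is usually found within 1.1 kcal/mol of the gap at B3LYP/def2-SVP; a barrier by itself moves by 1.5 kcal/mol in the median, at least twice as far as a gap (0.3 kcal/mol); these numbers are on the change of level alone, not on how true either level is.

This pair's gap moves by 0.6 kcal/mol, within the allowance of 1.1 kcal/mol; and the order stands: the lower barrier is the 1,3-dioxolan-2-yl member's at B3LYP/def2-SVP and at B3LYP-D3(BJ)/def2-SVP.

How often such an estimate holds was counted on some computed cases of the class; for further cases it may hold less often.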